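On seeing an anion and a cation side by side, the forecaster thought of a bimolecular substitution with attack from the back side of the carbon. The structures as drawn set the frame. The reaction is `[Br-:2].CC(C)[CH2:5][N+:9](C)(C)C>>CC(C)[CH2:5][Br:2].C[N:9](C)C`. The bromide ion carries the negative charge, and the quaternary nitrogen of the ammonium ion carries the positive one. The new bond is Br2-C5, which forms. The old one is C5-N9, which breaks. The products, an alkyl bromide and a tertiary amine, bear no formal charge. C5 is a methylene carbon, and its carbon neighbour bears two methyl groups.

The forecaster reasoned that a polar medium should stabilise the free ions, and that the transition state would lose part of that stabilisation as the charge spreads over the entering and the leaving atom. It reasoned that the barrier should be raised by this loss. The branching at the carbon next to C5 was expected to hamper the approach of the nucleophile, and the forecaster argued that the barrier should therefore stand above that of an unbranched primary centre. The forecaster judged the ammonium fragment a reasonable leaving group and judged bromide a moderately good nucleophile. From these considerations it would commit to a single value for the barrier above the complex of the two ions.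

For the geometry, the forecaster pictured a trigonal-bipyramidal arrangement around C5 with roughly synchronous bond changes. The forming bond should still be stretched beyond its length in the product, and the breaking bond should be stretched beyond its length in the ammonium ion. The forecaster concluded that the transition state should be called central.

The calculation is taken up next, beginning with names and geometry: partner A is `[Br-:2]`, which bears Br2, and partner B is `CC(C)[CH2:5][N+:9](C)(C)C`, which bears C5 and N9. As for the course of the reaction, the path has a single stage. The bond to bromine is the one to inspect at the saddle point, where the optimised structure has Br2-C5 measuring 2.48 Å at the transition state, against Br2-C5 measuring 2.01 Å at the product end of the path. On this distance, the blind forecast of 2.50 Å for Br2-C5 at the transition state was 0.02 Å too long, which counts as a hit. The bond to nitrogen begins with C5-N9 measuring 1.52 Å at the reactant end of the path, and the saddle point shows C5-N9 measuring 2.34 Å at the transition state. The forecast of 2.10 Å for C5-N9 was 0.24 Å too short.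

How far each bond has come is a matter of bond orders, and a convention is needed for them: the bond orders are of Wiberg's kind, in the IAO basis and the charges are IAO charges, at B3LYP-D3(BJ)/ma-def2-SVP (with p functions on hydrogen). The saddle point carries a Br2-C5 bond order of 0.49 at the transition state and a C5-N9 bond order of 0.27. Expressed as progress, Br2-C5 has made 52% of its change in bond order, and C5-N9 has made 71% of its change in bond order. Over both bonds, on average the two forming and breaking bonds stand at 62% of their change in bond order. Charge has moved between the ions as well: partner A has given up 0.40 e of charge at the transition state. Regarding the position along the path, the blind forecast that the transition state would be central does not hold: the transition state is late.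

Energies come next, and their convention is stated once: what follows is electronic energy at B3LYP-D3(BJ)/def2-TZVP on geometries from B3LYP-D3(BJ)/ma-def2-SVP (with p functions on hydrogen) in a conductor-like polarizable continuum model of acetonitrile wherever nothing else is named, with each barrier counted from the complex of the two partners; the geometries were optimised in that medium too. The two ends of the path are separated by a 24.7 kcal/mol reaction energy in electronic energy between the minima at the two ends of the path at B3LYP-D3(BJ)/def2-TZVP//B3LYP-D3(BJ)/ma-def2-SVP (with p functions on hydrogen) in a conductor-like polarizable continuum model of acetonitrile. The cost of reaching the saddle-point geometry can be divided between the ions: the electronic distortion energy of partner A at B3LYP-D3(BJ)/ma-def2-SVP (with p functions on hydrogen) in a conductor-like polarizable continuum model of acetonitrile, 0.0 kcal/mol, is smaller than that of partner B, 47.6 kcal/mol. Against this cost stands an electronic interaction energy of -15.5 kcal/mol between the two distorted partners at the transition state at B3LYP-D3(BJ)/ma-def2-SVP (with p functions on hydrogen) in a conductor-like polarizable continuum model of acetonitrile. The height of the barrier was evaluated with several functionals on one set of geometries: with the saddle point and the minima on both sides kept as optimised at B3LYP-D3(BJ)/ma-def2-SVP (with p functions on hydrogen), the barrier in electronic energy above the complex of the two partners in a conductor-like polarizable continuum model of acetonitrile comes to 36.4 kcal/mol at B3LYP-D3(BJ)/ma-def2-SVP (with p functions on hydrogen), 42.3 kcal/mol at M06-2X/def2-TZVP, 38.1 kcal/mol at PBE0-D3(BJ)/def2-TZVP, 42.1 kcal/mol at ωB97X-D/def2-TZVP and 34.7 kcal/mol at B3LYP-D3(BJ)/def2-TZVP. For the barrier itself, the blind forecast of 24.0 kcal/mol for the barrier in electronic energy above the complex of the two partners at B3LYP-D3(BJ)/def2-TZVP//B3LYP-D3(BJ)/ma-def2-SVP (with p functions on hydrogen) in a conductor-like polarizable continuum model of acetonitrile was 10.7 kcal/mol too low.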